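`C1CC1C[C:1]1(CC2CC2)[N:8]=[N:5][CH2:3][S:4]1`

Two bonds have to break, C3-N5 and C1-N8, in `C1CC1C[C:1]1(CC2CC2)[N:8]=[N:5][CH2:3][S:4]1>>C1CC1C[C-:1](CC1CC1)[S+:4]=[CH2:3].[N:5]#[N:8]`. The step drawn here, read from left to right, is a loss of dinitrogen from a 2,5-dihydro-1,3,4-thiadiazole to a reactive thiocarbonyl ylide, which goes on to a thiirane in the Barton-Kellogg olefination. The reactant `[CH2:3]1[N:5]=[N:8][C:1](CC2CC2)(CC2CC2)[S:4]1` is a five-membered ring of C1, N8, N5, C3 and S4, in which N8 and N5 are joined by a double bond and S4 links the two ring carbons. C3 is a methylene carbon with two hydrogens. C1 is a quaternary carbon: besides N8 and S4 it carries two identical cyclopropylmethyl groups, each attached through its methylene carbon, so each three-membered ring stands one carbon away from C1. Loss of both carbon-nitrogen links splits the ring into two molecules. N5-N8 rises to a triple bond in the dinitrogen `N#N`. C3-S4 rises to a double bond in the ylide `[CH2:3]=[S+:4][C-:1](CC1CC1)CC1CC1`, where S4 bears a formal positive charge and C1, now bonded to three carbon and sulfur neighbours in all, bears a formal negative charge. On geometries from B3LYP-D3(BJ)/def2-SVP throughout: electronic energies in the gas phase, with barriers from the reactant at its lowest located minimum. From M06-2X/def2-TZVP to ωB97M-V/def2-TZVP this step's barrier goes from 31.2 kcal/mol to 32.6 kcal/mol: by +1.4 kcal/mol. Computed alike, 36 steps of its class show a median move of +1.8 kcal/mol; between +1.2 kcal/mol and +2.5 kcal/mol fall eight of ten moves: this step lies inside that span. On a next step computed alike the M06-2X/def2-TZVP barrier and the class's median together estimate the barrier that ωB97M-V/def2-TZVP would give, allowance 0.7 kcal/mol: in the class itself that held for eight of ten or more of the steps. By themselves this step's two barriers differ by 1.4 kcal/mol; the median puts the sum at 33.0 kcal/mol, a distance of 0.4 kcal/mol: within the allowance. This step is one of the 36 steps counted.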